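Question: how far along its path does the saddle point of this step lie, and does the step go with its class in that respect?

In the ketone `COc1cccc([C:9](C(F)(F)F)=[O:2])c1`, the carbonyl carbon C9 carries a trifluoromethyl group and a benzene ring, and O2 is doubly bonded to it. That ring also bears a methoxy group, and one ring carbon stands between the carbon holding the methoxy group and the carbon joined to C9. In the amine borane `[BH3-:4][NH3+:5]`, B4 and N5 are bonded to each other. B4 carries three hydrogens, H4 among them, and a formal negative charge. N5 carries three hydrogens, H5 among them, and a formal positive charge. Beyond these hydrogens, neither atom bears a substituent.

The reaction as drawn is `[BH3-:4][NH3+:5].COc1cccc([C:9](C(F)(F)F)=[O:2])c1>>[BH2:4][NH2:5].COc1cccc([C@@H:9](C(F)(F)F)[OH:2])c1`.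

As drawn, from left to right, this step is a transfer of two hydrogens from an amine borane to a carbonyl group.

The answer starts from a comparison of the two sides. Two bonds form, H4-C9 and H5-O2, and two break, B4-H4 and H5-N5, all in the same step. C9-O2 drops to a single bond. H4 moves from boron to carbon, and H5 moves from nitrogen to oxygen. The two hydrogens start on bonded neighbours in the amine borane and end on bonded neighbours in the ketone's former carbonyl group.

The organic product is the alcohol `COc1cccc([C@H:9]([OH:2])C(F)(F)F)c1`. Its C9 now holds four different substituents: the former H4, the hydroxyl oxygen O2, the trifluoromethyl group and the methoxy-bearing benzene ring. It is drawn as a stereocentre with one defined configuration. The trifluoromethyl group and the ring stay on C9 throughout, and the methoxy group stays on the ring. The other product is `[BH2:4][NH2:5]`, in which B4 and N5 each carry two hydrogens and neither atom has a formal charge as drawn. Both products are neutral as drawn, as is the ketone, and the amine borane carries its two opposite formal charges on B4 and N5.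

A bond's progress is the share made of its change in Wiberg bond order from end to end of the path; the energies, electronic, in the gas phase, at B3LYP-D3(BJ)/def2-SVP, count from the complex of the two partners.

The barrier comes to 8.6 kcal/mol, the reaction energy to -19.6 kcal/mol.

At the saddle point H5-O2 measures 1.43 Å (bond order 0.25), H4-C9 measures 1.42 Å (bond order 0.39), H5-N5 measures 1.12 Å (bond order 0.64) and B4-H4 measures 1.36 Å (bond order 0.53).

There the four forming and breaking bonds have come 35% of their way on the mean; in its class, 97 steps computed alike, the median is 38% and eight of ten lie between 35% and 41%: this step lies at the lower edge of that span, within a point of its end.

These steps split at their median reaction energy, -15.3 kcal/mol: the more downhill half has its saddle points at a median of 38%, the other half at 39%: within a point of each other: in this class the two halves do not part; this step is of the more downhill half.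

Three classes, computed alike and ordered by their median reaction energies, each with that median and, behind it, the median of how far the bonds have come at its saddle points: 3,848 steps of the kind a Diels-Alder reaction: -34.9 kcal/mol, 35%; this step's own class, 97 steps: -15.3 kcal/mol, 38%; 409 steps of the kind a retro-hetero-Diels-Alder loss of carbon dioxide from a 3,6-dihydro-2-pyranone to a diene: -0.4 kcal/mol, 53%.

On a next step of this step's class allow for 3 points to either side of the class's median: eight of ten or more of its steps lie within that.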